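How many products can `ClC1=CC=CC1` and `C=C(F)C=O` give, and which one comes with the smallest barrier?

That is a good thing to ask, and it turns on one sharper question: among the four paths open to this pair, does any single barrier stand clear of the rest?

Start with the atoms, as you would with a pencil in hand. In `Cl[C:7]1=[CH:1][CH:5]=[CH:9]C1` the four diene carbons run C7, C1, C5, C9. C7 carries the chlorine, and a ring methylene links C9 back to C7. In `O=C[C:2](F)=[CH2:8]` the double bond joins C2, which carries the fluorine and the aldehyde group, to the methylene end C8.

The two ends of this double bond can meet the two ends of the diene in two ways. On the ortho paths C7-C2 and C9-C8 form, and the carbon with the chlorine ends up bonded to the carbon with the fluorine. On the meta paths C7-C8 and C9-C2 form, and C8 stands between those two carbons. Whichever pair forms, the remaining changes are shared: C1-C5 rises to a double bond, and C7-C1, C5-C9 and C2-C8 each drop to a single bond.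

Each way of joining goes by two names, exo and endo. The four products are `O=C[C@@]1(F)C[C@@H]2C=C[C@@]1(Cl)C2` for exo ortho, `O=C[C@]1(F)C[C@@]2(Cl)C=C[C@@H]1C2` for exo meta, `O=C[C@@]1(F)C[C@@]2(Cl)C=C[C@@H]1C2` for endo meta and `O=C[C@@]1(F)C[C@H]2C=C[C@]1(Cl)C2` for endo ortho. At each transition state the aldehyde's carbonyl group is s-cis to the reacting double bond C2-C8, and the reacting atoms lie in a ring of six atoms.

Two things are open. How far has each new bond come when a path reaches its transition state? How high is the barrier on each path?

Begin with exo ortho, and with what "how far" means here: bond orders are Wiberg bond orders in the IAO basis, at B3LYP-D3(BJ)/def2-SVP. In the optimised structure, C7-C2 has made 18% of its change in bond order at the transition state of the exo ortho path, and C9-C8 has made 50% of its change in bond order. What barrier goes with this structure? What follows is electronic energy at ωB97M-V/def2-TZVP on geometries from B3LYP-D3(BJ)/def2-SVP in the gas phase wherever nothing else is named, with each barrier counted from the separated molecules. Exo ortho has a barrier of 13.0 kcal/mol in electronic energy above the separated molecules at ωB97M-V/def2-TZVP//B3LYP-D3(BJ)/def2-SVP in the gas phase on the exo ortho path.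

Exo meta pairs the atoms the other way round. Here C7-C8 has made 48% of its change in bond order at the transition state of the exo meta path, while C9-C2 has made 25% of its change in bond order. This path shows a barrier of 12.4 kcal/mol in electronic energy above the separated molecules at ωB97M-V/def2-TZVP//B3LYP-D3(BJ)/def2-SVP in the gas phase on the exo meta path.

Endo meta forms C7-C8 and C9-C2 as well. In its structure, C7-C8 has made 48% of its change in bond order at the transition state of the endo meta path, and C9-C2 has made 26% of its change in bond order. The path has a barrier of 13.7 kcal/mol in electronic energy above the separated molecules at ωB97M-V/def2-TZVP//B3LYP-D3(BJ)/def2-SVP in the gas phase on the endo meta path.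

Endo ortho brings back C7-C2 and C9-C8. Here C7-C2 has made 18% of its change in bond order at the transition state of the endo ortho path, and C9-C8 has made 51% of its change in bond order. This path comes to a barrier of 13.2 kcal/mol in electronic energy above the separated molecules at ωB97M-V/def2-TZVP//B3LYP-D3(BJ)/def2-SVP in the gas phase on the endo ortho path.

Now back to the opening question, with the two exo paths side by side: the barrier in electronic energy above the separated molecules at ωB97M-V/def2-TZVP//B3LYP-D3(BJ)/def2-SVP in the gas phase of the exo ortho path and that of the exo meta path lie 0.6 kcal/mol apart, which counts as about the same. The exo meta path and the exo ortho path lie too close to name a winner. Turning to the endo paths, the barrier in electronic energy above the separated molecules at ωB97M-V/def2-TZVP//B3LYP-D3(BJ)/def2-SVP in the gas phase on the endo meta path, 13.7 kcal/mol, and that on the endo ortho path, 13.2 kcal/mol, are about the same. Between the two meta paths, going from the endo meta path to the exo meta path lowers the barrier in electronic energy above the separated molecules at ωB97M-V/def2-TZVP//B3LYP-D3(BJ)/def2-SVP in the gas phase by 1.3 kcal/mol, from 13.7 kcal/mol to 12.4 kcal/mol. Across the ortho and meta names, the barrier in electronic energy above the separated molecules at ωB97M-V/def2-TZVP//B3LYP-D3(BJ)/def2-SVP in the gas phase of the exo meta path and that of the endo ortho path lie 0.8 kcal/mol apart, which counts as about the same. The four paths as a series show a range of 1.3 kcal/mol between the lowest and the highest value of the barrier in electronic energy above the separated molecules at ωB97M-V/def2-TZVP//B3LYP-D3(BJ)/def2-SVP in the gas phase in the series.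

What sets the transition states apart? Ask how evenly the two new bonds grow on each path. In rising order of the synchronicity at the transition state: the endo ortho path, 0.52, and the exo ortho path, 0.52, about the same; the exo meta path, 0.68, and the endo meta path, 0.70, about the same. Which new bond has come further? On the ortho side, at the transition state of the exo ortho path, C7-C2 is less advanced than C9-C8, and at the transition state of the endo ortho path, C7-C2 is less advanced than C9-C8. On the meta side, at the transition state of the exo meta path, C9-C2 is less advanced than C7-C8, and C7-C8 is further along than C9-C2 at the transition state of the endo meta path. Where along the path does each transition state stand? The transition state is early in all four paths.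

Last come the products, each set against the two starting molecules. Exo ortho has a reaction energy of -32.8 kcal/mol in electronic energy between the separate, relaxed molecules of the two sides at ωB97M-V/def2-TZVP//B3LYP-D3(BJ)/def2-SVP in the gas phase on the exo ortho path. Exo meta has a reaction energy of -33.6 kcal/mol in electronic energy between the separate, relaxed molecules of the two sides at ωB97M-V/def2-TZVP//B3LYP-D3(BJ)/def2-SVP in the gas phase on the exo meta path. Endo meta has a reaction energy of -32.9 kcal/mol in electronic energy between the separate, relaxed molecules of the two sides at ωB97M-V/def2-TZVP//B3LYP-D3(BJ)/def2-SVP in the gas phase on the endo meta path. Endo ortho has a reaction energy of -31.8 kcal/mol in electronic energy between the separate, relaxed molecules of the two sides at ωB97M-V/def2-TZVP//B3LYP-D3(BJ)/def2-SVP in the gas phase on the endo ortho path.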